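`CC(N)[CH:7]1[CH2:6][CH:4]1[N:9]=[C:1]=N`

A: The forecaster's first thought was that C4 would be pushed out of the three-membered carbon ring as a carbene-like centre. It reasoned that the neighbouring cumulene carbon C1 would trap that centre within the same molecule.

B: Let me read the drawing myself. The reactant is `CC(N)[CH:7]1[CH2:6][CH:4]1[N:9]=[C:1]=N`. C4 sits in a ring with C6 and C7 and carries N9, and N9 is bonded to C1. The products are `CC(N)[CH:7]=[CH2:6]` and `[H]/N=[c:1]1\[n:9][cH:4]1`. Between the two pictures C4-C7 breaks, C4-C6 breaks and C1-C4 forms.

A: Yes. The forecaster reasoned that loss of a carbene from such a ring would be very demanding. It expected the barrier to lie above what the products themselves would cost.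

B: And the geometry?

A: The forecaster thought that the aminoethyl group on C7 would stabilise radical or cationic character there a little. It therefore expected C4-C7 to be largely broken at the transition state. The forecaster argued that the angle at N9 would have to close sharply to bring C1 toward C4. It expected the new bond to be well developed. The forecaster concluded that the transition state should look like the products.

B: What stands behind the numbers that follow?

The RGD1 data set reports no path followed from this saddle point at a DFT level; it assigned the saddle point to this reaction with a trained classifier. The saddle point and the energies are the set's: electronic energies at B3LYP-D3/TZVP in the gas phase, each side as the set optimised it, each molecule on its own. Ours, at B3LYP-D3(BJ)/def2-SVP on the set's geometries, are the bond orders (Wiberg, IAO basis) and the IAO charges.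

A: I propose the new bond as the opening question. The optimised saddle point has a C1-C4 distance of 1.44 Å at the transition state, with a C1-C4 bond order of 0.92. The forecast of 1.75 Å for C1-C4 was 0.31 Å too long.

B: Now the ring bond on the substituted carbon.

A: There the geometry shows a C4-C7 distance of 2.12 Å, and a C4-C7 bond order of 0.22. On that distance: the forecast of 2.40 Å for C4-C7 was 0.28 Å too long.

B: How does the other ring bond of C4 stand beside it?

A: C4-C7 at the transition state, 2.12 Å, is longer than C4-C6, 1.86 Å. In shares of the change, C4-C7 stands at 77% of its change in bond order at the transition state, and C4-C6 stands at 48% of its change in bond order.

B: And the alkene unit that is released?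

A: The calculation finds a C7-C6 bond order of 1.41.

B: How far have the bonds come overall?

A: The three forming and breaking bonds have made 70% of their change in bond order on average. As to the look of the saddle point, the blind forecast that the transition state would be late holds: the saddle point is late.

B: Then the energies. What do the two products cost?

A: The data set has a reaction energy of 50.0 kcal/mol. For the way back it has a reverse barrier of 16.9 kcal/mol above the separate products.

B: And the forward direction?

A: The climb comes out as a barrier of 66.9 kcal/mol above the reactant. Regarding that height, the blind forecast of 95.0 kcal/mol for the barrier was 28.1 kcal/mol too high.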